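`CC(C)/[N:4]=[CH:9]/[O:5][C:1](C)=O>>CC(C)[N:4]([C:1](C)=O)[CH:9]=[O:5]`

`C[C:1](=O)[O:5]/[CH:9]=[N:4]/c1cccc([N+](=O)[O-])c1>>C[C:1](=O)[N:4](c1cccc([N+](=O)[O-])c1)[CH:9]=[O:5]`

Each of the two reactions drawn here, read from left to right, is a Mumm rearrangement.

What stays the same in both: the reacting chain. An acetyl group, with C1 as its carbonyl carbon and a methyl on C1, is bonded through C1 to O5. O5 is bonded to C9, a carbon with one hydrogen, and C9 is double-bonded to N4. Read it as the chain C1, O5, C9, N4, with the varied group on N4 at the end.

The drawn change is the same for the two members. N4-C1 forms and O5-C1 breaks in the same step, which puts the acetyl group on nitrogen. C9-O5 rises to a double bond, and C9-N4 drops to a single bond. C1 keeps its methyl and its carbonyl oxygen, and C9 keeps its hydrogen.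

The one changed group sits on N4 itself, an atom that takes on a new bond. In the isopropyl member, N4 carries an isopropyl group, attached through its central carbon. In the 3-nitrophenyl member, N4 carries a benzene ring, attached directly through a ring carbon, and the nitro group stands on the ring meta to that carbon, further off from the reacting atoms. This group stays on N4 from reactant to product.

The products are imides: N4 carries an acetyl group, a formyl group made up of C9 and O5, and the isopropyl or 3-nitrophenyl group.

All barriers here come from one level, B3LYP-D3(BJ)/def2-SVP, in the gas phase; a gap is called only where it is larger than 1.0 kcal/mol; the two barriers have the same kind of zero: the reactant at its lowest located minimum; each structure is optimised at B3LYP-D3(BJ)/def2-SVP, and the harmonic frequencies are computed on it at the same level; for the free energies every molecule counts as an ideal gas at 1 atm and 298.15 K.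

The barriers in electronic energy are 23.5 kcal/mol for the isopropyl member and 22.2 kcal/mol for the 3-nitrophenyl member, a gap of 1.3 kcal/mol with the 3-nitrophenyl member as the lower.

In free energy one finds a barrier of 23.4 kcal/mol for the isopropyl member and of 22.1 kcal/mol for the 3-nitrophenyl member; the 3-nitrophenyl member's is the lower by 1.3 kcal/mol.

From electronic energy to free energy the isopropyl member's barrier moves by -0.1 kcal/mol and the 3-nitrophenyl member's by -0.1 kcal/mol; the gap, the 3-nitrophenyl member's barrier less the isopropyl member's, stays at -1.3 kcal/mol: unchanged to the tenth.

Over 141 counted pairs, made of 117 reactions of this class, by size, the median move is 0.3 kcal/mol for a barrier and 0.3 kcal/mol for a gap, and eight gaps of ten move by 0.6 kcal/mol or less; of the 74 pairs whose gap is called in electronic energy, the order in free energy is the same in 69, the reverse in none and too close to call in 5; this pair is one of those counted.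

When a further pair of the class is taken up, the gap in electronic energy carries over to free energy as it is, within 0.6 kcal/mol in eight cases of ten; a single barrier moves no further here than a gap: 0.3 kcal/mol in the median against 0.3 kcal/mol; the 0.6 kcal/mol comes from the spread of the gaps' moves and says nothing of the error of the harmonic treatment.

The gap of this pair moves by 0.0 kcal/mol, which lies within the 0.6 kcal/mol that covers eight cases of ten; the 3-nitrophenyl member has the lower barrier in electronic energy and in free energy alike: the order holds.

How often such an estimate holds was counted on some computed cases of the class; for further cases it may hold less often.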